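How high is the barrier for this step? We turn to the drawing: `C[C@@H](O)[C@H](C)[C:6]([C@H]1CO[C@@]2(C)OC[C@@H]1[C@@H]2C)=[O:8].[MnH:1]<-1<-2(<-[C-]#[O+])(<-[C-]#[O+])<-[P:5](C)(CC[NH:3]2CC[P:7]1(C)C)C>>C[C@@H](O)[C@H](C)[C@H:6]([C@H]1CO[C@@]2(C)OC[C@@H]1[C@@H]2C)[O-:8].[Mn+:1]<-1<-2(<-[C-]#[O+])(<-[P:5](C)(C)CC[NH:3]2CC[P:7]1(C)C)<-[C-]#[O+]`. What happens here is the shift of a hydride from a pincer complex of manganese to a carbonyl group, as far as the ion pair. We begin at the metal: the ligands on Mn1 at the start include two carbon monoxide ligands and an amine pincer with two dimethylphosphino arms. An arrow in the drawing is a bond whose two electrons come from the ligand. Behind structures and energies stands OrbMol v2, a neural network potential. Mn1 also carries H1, and on the other partner the ketone C6-O8 stands between a branch ending in a hydroxyl group and a ketal cage. The two drawn molecules form one complex at the start. By the drawing, C6-H1 forms while Mn1-H1 breaks.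

The forecaster was given the drawing, the kind of step, the method and a note on the starting form, but no number. The forecaster judged the hydride strongly activated, reasoning that the electron-rich phosphino arms and the amine offset the pull of the carbon monoxide ligands and left H1 quite hydridic. It noted that the little methyl groups on phosphorus left the way to the metal open. It reasoned that C6, a hindered ketone carbon with branching on both sides and a bulky cage attached, pushed the barrier up somewhat. It judged that parting charges in the gas phase was normally costly, but reasoned that hydrogen bonds to O8 from H3 and from the pendant hydroxyl, together with tight contact between cation and anion, offset much of that cost. It expected the metal, left unsaturated without its hydride, to keep the step uphill, though not steeply. Given an uphill step, it expected a somewhat late saddle point, with the hydride well on its way to carbon.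

We take the energies first. OrbMol v2 was fitted to ωB97M-V/def2-TZVPD, and a small network trained at that level on similar steps corrected the electronic energies. All three points were calculated as singlets. Counting starts at the first minimum, in gas-phase electronic energy. We read off a barrier of 8.6 kcal/mol. A single conformer and arrangement of the partners was followed, and a lower one may exist. For the barrier the forecast stood at 14.0 kcal/mol, 5.4 kcal/mol too high. The second minimum sits 5.6 kcal/mol above the first, which leaves an activation barrier of 3.0 kcal/mol for the way back. The guess of 7.0 kcal/mol for end minus start ended up 1.4 kcal/mol too high. One barrier of the step, forward or back, is near the error of the method. The electronic energies include no zero-point energy, and a hydrogen moves in this step.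

Now we look at the saddle point, where H1 sits between Mn1 and C6. C6-H1 stands at 1.63 Å in the transition state. For C6-H1 at the transition state the forecast came to 1.50 Å, 0.13 Å too short. Mn1-H1 is 1.73 Å in the transition structure. For Mn1-H1 at the saddle point the guess came to 1.78 Å, 0.05 Å too long. The angle Mn1-H1-C6 is 139° at the transition state, and O8-C6 is 1.25 Å in the transition structure. O8···H3 reads 1.93 Å at the saddle, and N3-H3 measures 1.03 Å at the saddle. Around the metal we list the pincer donors: Mn1-N3 reads 2.14 Å in the transition structure, and at the saddle point Mn1-P5 comes to 2.30 Å. At the transition state Mn1-P7 is 2.24 Å.

Last we turn to what is left after the step. At the end H1 still bridges to Mn1, though no bond is drawn. H3 stays on N3, and at the end it holds O8 in an ion pair, and its own move was not followed. No bond lengths are given for the start and the end, as too few were checked.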